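`O=C(C(F)(F)F)/[CH:3]=[S+:5]/[O-:9].COC(=O)CC[C:8]#[CH:6]`

Let us begin with the ring in which the bonds change: five atoms, C3, S5, O9, C6 and C8, and we want to see how they come to be joined. Here is the reaction as drawn: `O=C(C(F)(F)F)/[CH:3]=[S+:5]/[O-:9].COC(=O)CC[C:8]#[CH:6]>>COC(=O)CC[C:8]1=[CH:6][O:9][S:5][C@H:3]1C(=O)C(F)(F)F`. As drawn, from left to right, this step is a 1,3-dipolar cycloaddition of a sulfine (a thiocarbonyl oxide) to an alkyne. This sulfine has two forms, and this step starts from the one with the larger group on carbon across from the oxygen; its barrier and reaction energy count from that form alone. Let us put names on the two molecules: partner A is `O=C(/[CH:3]=[S+:5]/[O-:9])C(F)(F)F`, which bears C3, S5 and O9, and partner B is `[CH:6]#[C:8]CCC(=O)OC`, which bears C6 and C8.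

Now we read the drawing. In partner A, C3 is doubly bonded to S5, and S5 carries O9. C3 also bears a hydrogen and a carbonyl group, and that carbonyl carbon carries a trifluoromethyl group. In partner B, C6 is the alkyne end with its hydrogen, while C8 carries a chain of two methylene groups that ends in the ester group. Two bonds form, C3-C8 and O9-C6. C3-S5 drops to a single bond, and the triple bond C8-C6 is drawn double in the product. Which partner gives electrons as these atoms meet? How far has each new bond come at the saddle point? And what does the whole step cost?

Take the geometry of the saddle point, which has a single imaginary frequency of 486i cm-1. The optimised structure has lengths of 2.33 Å for C3-C8 and 1.98 Å for O9-C6 at the transition state. For comparison, we look across to the end of the path, with C3-C8 at 1.53 Å at the product end of the path and O9-C6 at 1.35 Å.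

How far has each bond come in electronic terms? Bond orders are Wiberg bond orders in the IAO basis and charges are IAO charges, at B3LYP-D3(BJ)/def2-SVP. The transition state carries a C3-C8 bond order of 0.30 at the transition state and an O9-C6 bond order of 0.39. C3-C8 has covered 31% of the way to its product bond order, and O9-C6 has covered 35% of the way to its product bond order. At the transition state, O9-C6 and C3-C8 are about equally far along. What about the bonds of the old framework? The same structure carries a C3-S5 bond order of 1.30 at the transition state, a C8-C6 bond order of 2.42 and an S5-O9 bond order of 1.15. Where does this point lie between the two ends? The saddle point is early, and the path has a single stage.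

Back to the electrons: which way do they go? In the calculation, partner B has given up 0.12 e of charge at the transition state, and partner A has taken up 0.12 e of charge at the transition state. Turning to the orbitals of the separate molecules, the gap from the HOMO of partner A to the LUMO of partner B at B3LYP-D3(BJ)/def2-SVP, 8.3 eV, is larger than the gap from the HOMO of partner B to the LUMO of partner A at B3LYP-D3(BJ)/def2-SVP, 3.3 eV.

Now we come to energies. The setting, unless another is named: free energy (harmonic, 1 atm), PBE0-D3(BJ)/def2-SVP//B3LYP-D3(BJ)/def2-SVP, the gas phase, with a barrier measured from the separated molecules. What does it take to bend each partner into shape, and what comes back once they interact? Here, the 14.8 kcal/mol of electronic energy to distort partner A, the 13.9 kcal/mol of electronic energy to distort partner B and the electronic interaction energy of -19.7 kcal/mol between them add up to the barrier of 9.0 kcal/mol in electronic energy above the separated molecules at B3LYP-D3(BJ)/def2-SVP in the gas phase.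

How high is the climb in free energy? The calculation gives a barrier that comes to 25.9 kcal/mol in free energy (harmonic, 1 atm) above the separated molecules at PBE0-D3(BJ)/def2-SVP//B3LYP-D3(BJ)/def2-SVP in the gas phase. And where does the step end? With the five-membered ring closed, we arrive at a -52.4 kcal/mol reaction energy in free energy (harmonic, 1 atm) between the separate, relaxed molecules of the two sides at PBE0-D3(BJ)/def2-SVP//B3LYP-D3(BJ)/def2-SVP in the gas phase. Oxidised sulfur needs a larger basis than def2-SVP. On the same geometries the more reliable ωB97M-V/def2-TZVP gives this step an electronic barrier of 23.0 kcal/mol and a reaction energy of -33.4 kcal/mol in free energy.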